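A: To the forecaster, the boron atom would be the thing to watch in this step.

B: In which drawing?

A: This one: `CCO/[CH:9]=[CH:4]/[CH2:5][B:3](OC)OC>>CCO[C@@H:9]([CH:4]=[CH2:5])[B:3](OC)OC`. B3 carries two methoxy groups and is joined to C5, the methylene end of the chain. C9 carries the ethoxy group, and C4-C9 is the double bond. In the product B3 is joined to C9, and C5-C4 is the double bond. As drawn, from left to right, this step is a 1,3-borotropic shift of an allylboron compound.

B: What should the transition state look like from the structures alone?

A: The forecaster pictured a bridged arrangement with the empty p orbital of boron over the allyl pi system. It expected boron to stand at roughly equal distance from C5 and C9. It expected both partial bonds to boron to be long.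

B: And the height of the barrier?

A: The forecaster reasoned that the oxygen lone pairs of the methoxy groups would feed the empty p orbital. That should make boron a poor acceptor with a weak grip on the pi system in the bridged geometry. The barrier should then stand above that of a simple allylborane.

B: Would the ethoxy group on C9 act the same way?

A: The forecaster argued that it would work the other way. It mistakenly held that oxygen donation should assist the developing bond from boron to C9, but in this enol ether that donation makes C4, not C9, the nucleophilic carbon. It judged the methoxy groups to be the stronger influence on balance.

B: Where along the path should the transition state fall?

A: The forecaster reasoned that reactant and product should be close in energy. It concluded that the transition state should sit roughly midway and be central.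

B: Now the calculation. How high is the climb?

A: Unless something else is named, barriers are counted from the minimum at the reactant end of the path and given in free energy (low modes after Grimme, 1 atm), in the gas phase, at PBE0-D3(BJ)/def2-TZVP//B3LYP-D3(BJ)/def2-SVP. The calculation gives a 41.0 kcal/mol barrier at PBE0-D3(BJ)/def2-TZVP//B3LYP-D3(BJ)/def2-SVP in the gas phase, in free energy (low modes after Grimme, 1 atm), above the minimum at the reactant end of the path. The blind forecast of 29.0 kcal/mol for the barrier in free energy (low modes after Grimme, 1 atm) above the minimum at the reactant end of the path at PBE0-D3(BJ)/def2-TZVP//B3LYP-D3(BJ)/def2-SVP in the gas phase turned out 12.0 kcal/mol too low.

B: What motion belongs to the saddle point?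

A: The saddle point has a single imaginary frequency of 535i cm-1. Of the stretching of the two forming and breaking bonds in the imaginary mode, B3-C9 makes up 37%. Of the stretching of the two forming and breaking bonds in the imaginary mode, B3-C5 makes up 63%.

B: Take the new bond, B3-C9.

A: The optimised structures have B3-C9 at 1.60 Å at the product end of the path and B3-C9 at 1.84 Å at the transition state. The forecast of 2.20 Å for B3-C9 turned out 0.36 Å too long.

B: And the bond that breaks, B3-C5?

A: The computed structures have B3-C5 at 1.58 Å at the reactant end of the path and B3-C5 at 1.93 Å at the transition state. The forecast of 2.15 Å for B3-C5 turned out 0.22 Å too long. B3-C5 at the transition state, 1.93 Å, is longer than B3-C9, 1.84 Å.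

B: What do the bonds show beyond their lengths?

A: Charges are IAO charges and bond orders are Wiberg bond orders in the IAO basis, at B3LYP-D3(BJ)/def2-SVP. Along the path the bonds change in one stage. The transition state has a bond order of 0.50 for B3-C9 at the transition state and a bond order of 0.48 for B3-C5. Along the carbon chain it has a bond order of 1.29 for C5-C4 and a bond order of 1.24 for C4-C9.

B: Where does that place the transition state on the path?

A: B3-C9 stands at 54% of its change in bond order, and B3-C5 stands at 50% of its change in bond order. The two forming and breaking bonds have made 52% of their change in bond order on average. The same structure has a synchronicity of 0.96 at the transition state. The blind forecast that the transition state would be central holds: the transition state is central.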